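The first reactant, `C[CH:4]=[N+:6]=[N-:3]`, is a chain of three reacting atoms. C4 carries a methyl group and one hydrogen and is drawn with a double bond to N6, the central nitrogen with the formal positive charge. N6 is in turn drawn with a double bond to N3, the terminal nitrogen with the formal negative charge. The second reactant, `C1[CH:5]=[CH:1]1`, is a ring of three carbon atoms in which C5 and C1 share the double bond and an unlabelled methylene group bridges them. Each of C5 and C1 bears a single hydrogen, and the methylene group is the only further group next to them.

Both paths join the same ends. C4-C5 forms and N3-C1 forms, which closes a new ring through C4, N6, N3, C1 and C5. In the drawn product C4-N6 drops to a single bond and C5-C1 drops to a single bond, while the three-membered carbon ring remains, fused to the new ring along C5-C1. The fork lies in the stereocentres alone. C4 becomes a stereocentre that holds the methyl group, and C1 and C5 become stereocentres at the ring fusion. Path 2 gives `C[C@@H:4]1[N:6]=[N:3][C@H:1]2C[C@@H:5]12`, and path 1 gives `C[C@@H:4]1[N:6]=[N:3][C@@H:1]2C[C@H:5]12`, with the same descriptor at C4 and the opposite descriptors at C1 and C5. The two products are therefore diastereomers that differ in how the methyl group on C4 stands relative to the methylene bridge.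

From the structures, the forecaster reasoned that path 1 would place the methyl group on the side of the methylene bridge and that path 2 would place it on the opposite side. It reasoned that the electronic difference between the two approaches should be small. The forecaster thought that what remained was the closeness of the methyl group to the hydrogens of the bridge on path 1, and that nothing would compensate for it. The forecaster expected that path 2 would have the lower barrier.

For everything that follows, energies are given in electronic energy at ωB97M-V/def2-TZVP//B3LYP-D3(BJ)/def2-SVP in the gas phase, unless something else is named, and a barrier is counted from the separated molecules. On the two barriers, the blind forecast that path 2 would have the lower barrier does not hold: the barrier in electronic energy above the separated molecules at ωB97M-V/def2-TZVP//B3LYP-D3(BJ)/def2-SVP in the gas phase on path 1, 7.8 kcal/mol, and that on path 2, 7.7 kcal/mol, are about the same.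

The transition states come next, each with its reacting atoms in a ring of five atoms. For the language of bond change, the bond orders are of Wiberg's kind, in the IAO basis, at B3LYP-D3(BJ)/def2-SVP. As to the position along the path, the transition state is early in both paths. Set side by side bond by bond, the two paths are about the same in the mean share of their change in bond order that the two forming bonds have made, the share of its change in bond order that C4-C5 has made, the share of its change in bond order that N3-C1 has made and the synchronicity, all at the transition state.

The product side is the next question. In the calculation, the reaction energy in electronic energy between the separate, relaxed molecules of the two sides at ωB97M-V/def2-TZVP//B3LYP-D3(BJ)/def2-SVP in the gas phase on path 1, -67.1 kcal/mol, and that on path 2, -68.0 kcal/mol, are about the same.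

The level at which the geometries were optimised offers a second look at the climb from the common starting point: the barrier in electronic energy above the separated molecules at B3LYP-D3(BJ)/def2-SVP in the gas phase on path 1, 4.7 kcal/mol, and that on path 2, 4.7 kcal/mol, are about the same.

That leaves the gap itself. By the computed values, the barrier in electronic energy above the separated molecules at ωB97M-V/def2-TZVP//B3LYP-D3(BJ)/def2-SVP in the gas phase of path 2 and that of path 1 lie 0.1 kcal/mol apart, which counts as about the same. For the fork as a whole, path 2 and path 1 lie too close to name a winner.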